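The forecaster saw only the two structures, the bonds that change, the level, the medium and the question; every number of the calculation lay hidden from it. Partner A is `[CH2:4]=[C:6]([NH2:2])O`, which bears H2, N2, C4 and C6, and partner B is `C[C:3]#[N:5]`, which bears C3 and N5. On C6 of partner A sit a hydroxyl group and an amino group, and C6 is doubly bonded to the methylene end C4. Partner B is a methyl group on a cyano group, with C3 triply bonded to N5. As drawn, C4-C3 forms, N2-H2 breaks and N5-H2 forms, which carries H2 from N2 to N5. C4-C6 drops to a single bond, C6-N2 rises to a double bond and C3-N5 drops to a double bond. The reacting atoms form a ring of six atoms at the transition state.

The forecaster reasoned that the amino and hydroxyl groups would both push electron density into C4 and make it a reasonable nucleophilic end. It reasoned that N2 would give up H2 willingly because it would gain a full double bond in return. The forecaster judged partner B a poor reaction partner because its triple bond would be strong and C3 only weakly electrophilic beside the methyl group. N5 was thought to be a weak acceptor of hydrogen because its lone pair would sit in a tight orbital. The forecaster concluded that breaking a triple bond and N2-H2 in the same step would be costly, and that the barrier would carry this cost. The forecaster pictured H2 roughly midway between N2 and N5 at the transition state, with a guessed length for each of the two bonds. The forecaster expected this balance to place the transition state centrally between reactant and product.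

Energies are given in electronic energy at M06-2X/def2-TZVP//B3LYP-D3(BJ)/def2-SVP in the gas phase, unless something else is named, and a barrier is counted from the separated molecules. The barrier in electronic energy above the separated molecules in the gas phase, always with the saddle point and the minima on both sides as optimised at B3LYP-D3(BJ)/def2-SVP, comes to 19.1 kcal/mol at B3LYP-D3(BJ)/def2-SVP, 27.3 kcal/mol at ωB97M-V/def2-TZVP and 27.0 kcal/mol at M06-2X/def2-TZVP. The blind forecast of 34.0 kcal/mol for the barrier in electronic energy above the separated molecules at M06-2X/def2-TZVP//B3LYP-D3(BJ)/def2-SVP in the gas phase came out 7.0 kcal/mol too high.

Next comes the energy of bending each molecule into its saddle-point shape. The electronic distortion energy of partner B at B3LYP-D3(BJ)/def2-SVP in the gas phase, 14.8 kcal/mol, is smaller than that of partner A, 35.3 kcal/mol. The two distorted molecules then meet, with an electronic interaction energy of -30.9 kcal/mol between the two distorted partners at the transition state at B3LYP-D3(BJ)/def2-SVP in the gas phase.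

The bond orders are of Wiberg's kind, in the IAO basis and the charges are IAO charges, at B3LYP-D3(BJ)/def2-SVP. The frontier orbitals offer two pairings. The HOMO of partner A at -5.7 eV at B3LYP-D3(BJ)/def2-SVP faces the LUMO of partner B at 0.8 eV at B3LYP-D3(BJ)/def2-SVP, and the HOMO of partner B at -9.0 eV at B3LYP-D3(BJ)/def2-SVP faces the LUMO of partner A at 1.1 eV at B3LYP-D3(BJ)/def2-SVP. The gap from the HOMO of partner B to the LUMO of partner A at B3LYP-D3(BJ)/def2-SVP, 10.2 eV, is larger than the gap from the HOMO of partner A to the LUMO of partner B at B3LYP-D3(BJ)/def2-SVP, 6.5 eV. Between the two molecules, partner A has given up 0.12 e of charge at the transition state, and partner B has taken up 0.12 e of charge at the transition state. The nitrogen of the cyano group carries this charge in part: the reactant end of the path has N5 with a charge of -0.27 e at the reactant end of the path, and the saddle point has N5 with a charge of -0.35 e at the transition state.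

The path has a single stage. The saddle point on it has a single imaginary frequency of 1221i cm-1. Within that mode, N5-H2 makes up 53% of the stretching of the three forming and breaking bonds in the imaginary mode, and N2-H2 makes up 45% of the stretching of the three forming and breaking bonds in the imaginary mode. The carbon-carbon contact contributes as well: C4-C3 makes up 2% of the stretching of the three forming and breaking bonds in the imaginary mode.

The geometry of the ring comes next. The optimised transition state has C4-C3 at 2.08 Å at the transition state, and the path ends with C4-C3 at 1.54 Å at the product end of the path.

Now the hydrogen in transit. The path opens with N2-H2 at 1.02 Å at the reactant end of the path, and the saddle point has N2-H2 at 1.24 Å at the transition state. The forecast of 1.30 Å for N2-H2 came out 0.06 Å too long, which counts as a hit. On the receiving nitrogen, the path ends with N5-H2 at 1.03 Å at the product end of the path, and the saddle point has N5-H2 at 1.36 Å at the transition state. The forecast of 1.32 Å for N5-H2 came out 0.04 Å too short, which counts as a hit. N2-H2 at the transition state, 1.24 Å, is shorter than N5-H2, 1.36 Å.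

How far have the bonds come at this point? The computed structure has a bond order of 0.42 for C4-C3 at the transition state, a bond order of 0.41 for N5-H2 and a bond order of 0.48 for N2-H2. The three bonds that keep their place in the ring stand at a bond order of 1.37 for C4-C6, a bond order of 1.31 for C6-N2 and a bond order of 2.41 for C3-N5. The three forming and breaking bonds have made 44% of their change in bond order on average. The blind forecast that the transition state would be central holds: the transition state is central.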